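A: Here is the step as drawn: `C(CBr)(Nc1ccc(Cn2c3c(ncn[c:1]3[O-:4])nc2)cc1)=O.[CH2:6](C=C)[Br:3]>>n1[c:1]([O:4][CH2:6]C=C)c2c(ncn2Cc2ccc(NC(=O)CBr)cc2)nc1.[Br-:3]`. On the substrate, O4 sits on the ring carbon C1 and bears the negative charge; the neighbours of C1 are a ring nitrogen and a ring carbon. On the allyl bromide, C6 is a methylene carbon bonded to Br3 and to the vinyl group.

B: And the second bromine, on the amide side chain of the substrate?

A: It is bonded to its own carbon and appears unchanged in the product. O4-C6 forms and C6-Br3 breaks, which gives bromide as the second product.

A: In kind, the step is a displacement of halide from an alkyl halide by an aryloxide.

B: What is the barrier? Is there one number for it, or does the number depend on the kind of energy and on where the count begins?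

A: For the numbers: gas-phase electronic energy is meant, counted from the isolated molecules, if nothing else is said. The origin of both geometries and energies is a neural network potential, OrbMol v2. The calculation returns a barrier that comes to 2.1 kcal/mol above the isolated molecules, in electronic energy. The barrier rests on one starting conformer.

B: What does the next kind of energy give for the same saddle point?

A: Next comes a barrier that comes to 16.0 kcal/mol above the separate molecules, in free energy (low modes treated after Grimme, at 298 K and 1 atm). On the scale of free energy, the barrier from the separate molecules is 13.9 kcal/mol above its value in electronic energy.

B: What does that treatment of the low modes do?

A: Each vibration's entropy is placed between that of a harmonic oscillator and that of a free rotor, nearer the rotor the softer the vibration, while zero-point energy and enthalpy stay harmonic.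

B: And the zero? Is it the separate molecules, or the two partners held together?

A: For the partners held together, the computation shows a barrier that comes to 15.2 kcal/mol above the partners' complex, in electronic energy. The electronic barrier is 13.1 kcal/mol higher from the complex of the two partners than from the separate molecules. The free-energy counterpart is a barrier that comes to 15.8 kcal/mol above the complex of both partners, in free energy. The potential imitates ωB97M-V with def2-TZVPD.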